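Start with what you can read off the drawing: `O=C[C@H:5]([F:8])[CH2:3][SiH3:9]>>O=C[CH:5]=[CH2:3].[F:8][SiH3:9]`. Which groups sit at the reacting atoms? C5 carries a fluorine, F8, and an aldehyde group, and it is a stereocentre as drawn; its neighbour C3 is a methylene carbon that carries a silyl group, whose silicon is Si9.

The step drawn here, read from left to right, is a four-centre beta-elimination of a 2-substituted ethylsilane.

What do you have on each side? On the left stands one molecule, `O=C[C@H:5]([F:8])[CH2:3][SiH3:9]`, a fluorinated aldehyde. On the right stand two: `[CH2:3]=[CH:5]C=O`, an aldehyde with a carbon-carbon double bond, and `[F:8][SiH3:9]`, in which silicon carries the fluorine. What is new on the right? Si9-F8 forms, and C3-C5 rises to a double bond. And what is gone? Si9-C3 breaks, and C5-F8 breaks. C5 now stands in the double bond, and its stereocentre is gone.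

Everything here is at B3LYP-D3(BJ)/def2-SVP in the gas phase, the geometries and harmonic frequencies too; the class is one in which one molecule becomes two; the two reaction energies told here are taken between the separate, relaxed molecules of the two sides, as the product side's energy less the reactant side's. For this step the calculation gives a reaction energy of -11.2 kcal/mol in electronic energy and of -13.4 kcal/mol with zero-point energy: its correction is -2.2 kcal/mol. The correction is a change in zero-point energy, the energy that every vibration keeps even at absolute zero: one molecule ends as two, so some vibrations have turned into free motion, and the product side holds less zero-point energy. Class aside, over 8,144 computed steps in which one molecule becomes two, none larger than 24 non-hydrogen atoms, -3.8 kcal/mol is the median correction, and from -5.0 kcal/mol to -2.4 kcal/mol lie four in five; a step of an unknown class can go by this: take 3.8 kcal/mol off its electronic reaction energy, give or take 1.4 kcal/mol. The 158 steps counted for this class have their median correction at -2.2 kcal/mol, and four in five of the corrections lie between -3.1 kcal/mol and -1.8 kcal/mol; the step told here stands inside that range. To estimate the reaction energy with zero-point energy of a further step of this class, take 2.2 kcal/mol off its electronic reaction energy and allow 0.9 kcal/mol, as far as that range reaches from the median; the two margins come from how far the corrections scatter; the error of the level itself is in neither. This step by the coarser rule: -15.0 kcal/mol, against -13.4 kcal/mol from the calculation, a gap of 1.6 kcal/mol, outside that rule's margin of 1.4 kcal/mol. The class's rule on this step: -11.2 kcal/mol less 2.2 kcal/mol gives -13.4 kcal/mol, which is the computed value to the tenth; here the class's rule comes nearer.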